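`O[C:7](O)=[O:3].O=[C:4](O)[OH:6]`

The forecaster thought of a four-centre exchange as soon as it saw the two structures. Partner A is `O=C(O)O`, which bears O3 and C7, and partner B is `O=C(O)O`, which bears C4 and O6. Two bonds form, C7-O6 and C4-O3. One bond breaks, C4-O6, and C7-O3 drops to a single bond. C7, O3, C4 and O6 make up the ring of four atoms at the transition state. In the product C7 carries four oxygens, three of them in hydroxyl groups, while C4 keeps its carbonyl.

The forecaster reasoned that trading the carbonyl on C7 for two single carbon-oxygen bonds would be unfavourable. The product should therefore lie above the two separate molecules. The forecaster argued that the ring of four would force poor orbital overlap. It reasoned that with no proton moving and no acid or base on hand, the oxygens would stay poor nucleophiles. The forecaster concluded that the poor overlap and the uphill product would both push the barrier up. Turning to the new bonds, the forecaster reasoned that C4-O3 would be the more advanced, since O3 would carry its lone pair into an electrophilic carbon. The transfer of O6 to C7 should be more reluctant and still stretched. The forecaster concluded that the transition state would be late and would look like the product.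

Now the calculation, and first its terms: barriers are counted from the separated molecules; unless something else is named they are given in electronic energy, in the gas phase, at ωB97M-V/def2-TZVP//B3LYP-D3(BJ)/def2-SVP. The opening question is what it costs to reshape each molecule for the transition state. The electronic distortion energy of partner B at B3LYP-D3(BJ)/def2-SVP in the gas phase, 56.9 kcal/mol, is larger than that of partner A, 23.6 kcal/mol. The 23.6 kcal/mol of electronic energy to distort partner A, the 56.9 kcal/mol of electronic energy to distort partner B and the electronic interaction energy of -25.8 kcal/mol between them add up to the barrier of 54.7 kcal/mol in electronic energy above the separated molecules at B3LYP-D3(BJ)/def2-SVP in the gas phase. The headline climb comes to a 57.1 kcal/mol barrier in electronic energy above the separated molecules at ωB97M-V/def2-TZVP//B3LYP-D3(BJ)/def2-SVP in the gas phase. The blind forecast of 42.0 kcal/mol for the barrier in electronic energy above the separated molecules at ωB97M-V/def2-TZVP//B3LYP-D3(BJ)/def2-SVP in the gas phase came out 15.1 kcal/mol too low.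

On to the geometry of the saddle point, which has a single imaginary frequency of 561i cm-1. Take the bond closing onto C7 from O6. That bond finishes with C7-O6 at 1.37 Å at the product end of the path, and the optimised saddle point has C7-O6 at 1.81 Å at the transition state. The forecast of 1.85 Å for C7-O6 came out 0.04 Å too long, which counts as a hit. The other new bond ends up with C4-O3 at 1.33 Å at the product end of the path, and the computed structure at the saddle point has C4-O3 at 1.57 Å at the transition state. The forecast of 1.70 Å for C4-O3 came out 0.13 Å too long, which counts as a hit. The bond on its way out starts as C4-O6 at 1.32 Å at the reactant end of the path and stands at C4-O6 at 1.66 Å at the transition state.

Lengths are one way of looking at the ring, and bond orders and charges are another. Here the charges are IAO charges and the bond orders are of Wiberg's kind, in the IAO basis, at B3LYP-D3(BJ)/def2-SVP. Charge moves between the two molecules: partner A has given up 0.16 e of charge at the transition state, and partner B has taken up 0.16 e of charge at the transition state. The carbonyl of partner A shows a bond order of 1.15 for C7-O3 at the transition state.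

How far have the three bonds come? C7-O6 stands at 42% of its change in bond order, and C4-O3 stands at 59% of its change in bond order. For the bond that breaks, C4-O6 stands at 51% of its change in bond order. On average the three forming and breaking bonds stand at 50% of their change in bond order. The step has a synchronicity of 0.91 at the transition state. Along the path the bonds change in one stage. The blind forecast that the transition state would be late does not hold: the transition state is central.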